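Which bonds change in the step `CCC(=O)C(C)(C)[C:8]#[CH:1].C[S:6][OH:2]>>CCC(=O)C(C)(C)/[CH:8]=[CH:1]/[S@:6](C)=[O:2]`, and where does this step stand in its class?

C8-H2 and C1-S6 have to be made, and O2-H2 has to be broken. The step drawn here, read from left to right, is a syn addition of a sulfenic acid to an alkyne over five centres, giving the vinyl sulfoxide.

Two molecules stand on the left. One is a terminal alkyne that is also an ethyl ketone: C1 carries one hydrogen and is triple-bonded to C8, and C8 is bonded to a carbon bearing two methyl groups and the carbonyl carbon, which carries the ethyl group. The other is the sulfenic acid, in which S6 carries a methyl group and is singly bonded to O2, and O2 carries H2. One molecule stands on the right, the vinyl sulfoxide. H2 leaves O2 and passes to C8, which now carries the former H2 and the carbon with the two methyl groups. C1 now carries one hydrogen and S6. C8-C1, drawn triple on the left, is drawn double on the right. The sulfur-oxygen bond, drawn single on the left, is drawn double on the right, and S6 is a stereocentre carrying the methyl group, O2 and C1. Across C8-C1 the product is drawn trans, with S6 on C1 opposite the carbon with two methyl groups on C8.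

The energies are electronic, in the gas phase; each reaction energy is taken between the separate, relaxed molecules of the two sides; the geometries come from B3LYP-D3(BJ)/def2-SVP and stay the same at both levels. This step's reaction energy is -27.4 kcal/mol at M06-2X/def2-TZVP and -30.4 kcal/mol at ωB97M-V/def2-TZVP; that is a shift of -3.0 kcal/mol. Over 289 counted steps of this class, the same change of level shifts the reaction energy by -2.9 kcal/mol in the median, by -3.4 kcal/mol to -2.6 kcal/mol in eight of ten; among those counted, this step lies inside that span. For a further step of this class, the reaction energy at ωB97M-V/def2-TZVP is estimated as the one at M06-2X/def2-TZVP less 2.9 kcal/mol; 0.5 kcal/mol is the margin (how far that span reaches from its median); such a margin covers the move from one level to the other and says nothing of the error left at the second. This step by the rule: -27.4 kcal/mol less 2.9 kcal/mol comes to -30.3 kcal/mol; the value computed at ωB97M-V/def2-TZVP is -30.4 kcal/mol, a gap of 0.1 kcal/mol, inside the margin.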